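Exam question: in the step `O=CC1=CCC[CH:9][C@]2(C1)Oc1ccc(O)cc1C2=O.N#C[CH:2]=[CH2:4]>>N#C[CH:2][CH2:4][C@@H:9]1CCC=C(C=O)C[C@]12Oc1ccc(O)cc1C2=O`, which bonds change, how long are they at the transition state, and how high is the barrier?

Answer: C9-C4 forms and C4-C2 drops to a single bond; as drawn, no bond breaks. In kind, the step is an addition of a carbon radical to an alkene that bears an acceptor group. The substrate is a spiro compound: a seven-membered carbocycle, with an aldehyde group on its ring alkene, shares one carbon with a five-membered ring that holds a ring oxygen and a ketone carbonyl and is fused to a benzene ring bearing a hydroxyl group. C9 is a ring carbon of the carbocycle, bears one hydrogen and the unpaired electron, and stands next to the shared carbon. In the acrylonitrile, C4 is the methylene end of the alkene and C2 bears the cyano group. In the product, C9 carries C4, and the unpaired electron sits on C2, beside the cyano group.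

How long is the forming bond at the transition state? The saddle point shows C9-C4 measuring 2.27 Å at the transition state, set beside C9-C4 measuring 1.54 Å at the product end of the path. And what of the alkene bond of the acrylonitrile? In the three pictures the calculation has C4-C2 measuring 1.33 Å at the reactant end of the path, C4-C2 measuring 1.36 Å at the transition state and C4-C2 measuring 1.49 Å at the product end of the path.

How high is the barrier, and where does the step finish? For the energies, read free energy (298 K, 1 atm, low modes after Grimme), gas phase, counted from the complex of the two partners, unless said otherwise. The neural network potential OrbMol v2 gave energies and geometries alike. The addition at C9 has a 9.9 kcal/mol barrier. For the step as a whole, the calculation finds a -20.0 kcal/mol reaction energy between the minima at the two ends of the path. Only one starting conformer was followed. The potential's training target was ωB97M-V/def2-TZVPD, which it reproduces approximately.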